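What can you tell me about the barrier of this step, and what do I allow for on a next step of its class?

Look at the atoms in `CC[C:7]1=[CH:3][CH:9]=[CH:5][C@H:1]1[B:6](OC)OC>>CC[C:7]1=[CH:1][C@H:5]([B:6](OC)OC)[CH:9]=[CH:3]1`: C1 bears a hydrogen and the boron atom B6, B6 carries two methoxy groups, and the ring neighbours of C1 are C7, which bears the ethyl group, and C5, which bears a hydrogen. As drawn, from left to right, this step is a [1,5]-sigmatropic shift of a boryl group around a cyclopentadiene ring. The reactant has a five-membered ring made of C1, C7, C3, C9 and C5, with its double bonds at C7-C3 and C9-C5, and C1 is the one ring carbon joined to boron. The bond B6-C1 breaks, and B6-C5 forms as the new bond to boron. C1-C7 rises to a double bond, and C9-C3 rises to a double bond. C5-C9 drops to a single bond, and C3-C7 drops to a single bond. In the product, C5 bears the boron atom and a hydrogen, C1 bears a hydrogen, and the carbon that bears boron is no longer a neighbour of C7.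

Geometries from B3LYP-D3(BJ)/def2-SVP; on them electronic energies in the gas phase, barriers from the reactant at its lowest located minimum. Between B3LYP/def2-SVP and B3LYP-D3(BJ)/def2-SVP this step's barrier moves by +0.6 kcal/mol: from 15.2 kcal/mol to 15.8 kcal/mol. That move has a median of 0.0 kcal/mol in its class (61 steps computed alike) and runs from -0.9 kcal/mol to +0.8 kcal/mol in eight of ten: this step lies inside that span. In the median the class hardly moves, by 0.0 kcal/mol: what matters is the allowance; the barrier at B3LYP-D3(BJ)/def2-SVP of a next step computed alike is estimated by its barrier at B3LYP/def2-SVP with the class's median added, give or take 0.9 kcal/mol: in the class itself that held for eight of ten or more of the steps. Left as it stands, this step's 15.2 kcal/mol at B3LYP/def2-SVP lies 0.6 kcal/mol from its barrier at B3LYP-D3(BJ)/def2-SVP; adding the median gives 15.2 kcal/mol and leaves 0.6 kcal/mol: within the allowance. This step is not among the 61 steps counted.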